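`C1[N:2](CCC(C1)/C(=N/OC(C)(C)C)c1ccc(cc1)Br)[C:1]1([CH3:9])[CH2:3][CH2:6][N:7]([C:5](=O)[c:8]2c(C)cccc2C)[CH2:10][CH2:4]1`

A: The molecule holds two piperidine rings and two benzene rings. N2 of the first piperidine bonds directly to C1 of the second, and carbonyl C5 links N7 of that second ring to benzene carbon C8, which sits between two methyl-bearing carbons. The first piperidine carries, opposite N2, an oxime carbon that bears a bromophenyl ring.

B: Here it is: `C1[N:2](CCC(C1)/C(=N/OC(C)(C)C)c1ccc(cc1)Br)[C:1]1([CH3:9])[CH2:3][CH2:6][N:7]([C:5](=O)[c:8]2c(C)cccc2C)[CH2:10][CH2:4]1`

A: Where do the structures and energies come from?

B: The origin of both energies and geometries is OrbMol v2, which is a neural network potential.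

A: Which ring moves?

B: The one running N7-C6, C6-C3, C3-C1, C1-C4, C4-C10 and C10-N7, with methyl C9 and N2 both on C1.

A: The step is a piperidine ring moving out of its chair.

B: A forecaster looked at the drawing and started from what saturated rings of this kind ordinarily cost, both for the climb out of the chair and for reaching a twist-boat. Amide nitrogen N7 struck the forecaster as almost flat, its lone pair shared with carbonyl C5, and that flat corner was thought to ease torsions about N7 and trim the barrier a little. The dimethylphenyl group was judged a spectator, turned away from the ring and roughly perpendicular to the amide plane. At quaternary C1 the forecaster saw axial C9 pressing on axial hydrogens at C6 and C10, contacts that leaving the chair would relieve, and the end point was thus thought less penalised than in a plain ring. That same crowded centre was taken to resist torsional change, which offset part of the gain at the barrier. The forecaster therefore settled on a barrier a little below the ordinary value and a twist-boat a little nearer the chair than usual, and set aside the distant oxime and bromophenyl portion.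

A: And the calculation?

B: From the chair the ring moves to a boat-like form.

A: Which chair does it leave?

B: The chair is the one in which C9 on C1 is axial and N2 on C1 is equatorial. Whether this chair is the lower of the two was not computed.

A: What stands behind the energies?

B: The potential aims to copy ωB97M-V/def2-TZVPD.

A: How does the ring change along the path?

B: The ring's puckering amplitude goes from 0.54 Å in the chair to 0.58 Å at the top and to 0.71 Å in the boat-like form.

A: And N7?

B: The total of the bond angles around N7 goes from about 360° in the chair to 360° at the top and to about 360° in the boat-like form. The tilt about C5-N7, counted from flat, measures about 5° at the top.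

A: What does the climb cost?

B: Numbers mean gas-phase electronic energy, counted from the starting minimum.

A: The path crosses a 9.8 kcal/mol barrier.

B: The path was followed from a single starting conformer.

A: The guess for the barrier, 9.5 kcal/mol, proved 0.3 kcal/mol too low.

B: And the end?

A: The end lies 6.3 kcal/mol above the start. The boat-like form faces a return barrier of 3.5 kcal/mol.

B: For the end minus the start the forecast was 4.5 kcal/mol, 1.8 kcal/mol too low.

A: The opposite chair lies beyond this step and was not calculated.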